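`Br[C:4]([CH:3]=[CH2:8])=[CH2:6].COC[CH:2]=[S:5]`

The bonds to make are C6-C2 and C8-S5, and you can read them straight off the step as drawn: `Br[C:4]([CH:3]=[CH2:8])=[CH2:6].COC[CH:2]=[S:5]>>COC[C@H:2]1[CH2:6][C:4](Br)=[CH:3][CH2:8][S:5]1`. And the bonds to break? Nothing is lost outright, but look at the double bonds. C2-S5 drops to a single bond. C6-C4 drops to a single bond. C3-C8 drops to a single bond as well, while C4-C3 rises to a double bond. The bromine stays on C4 and the methoxymethyl group stays on C2. Now walk around the product: S5, C2, C6, C4, C3, C8, and you are back at S5, a ring of six atoms.

The step drawn here, read from left to right, is a hetero-Diels-Alder reaction of a diene with a thiocarbonyl compound.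

So you ask how high the barrier of this step is. Is that one number? If there are several, what separates them, and in which direction does each one move? We need a starting point. The setting, unless another is named: electronic energy, ωB97M-V/def2-TZVP//B3LYP-D3(BJ)/def2-SVP, the gas phase, with a barrier measured from the separated molecules. On that footing, the calculation gives a barrier of 5.6 kcal/mol above the separated molecules, in electronic energy at ωB97M-V/def2-TZVP//B3LYP-D3(BJ)/def2-SVP in the gas phase. Keep this value in mind, because every number from here on belongs to the same saddle point.

What happens once zero-point energy comes in? You reach a barrier of 7.2 kcal/mol above the separated molecules, in electronic energy with zero-point energy at ωB97M-V/def2-TZVP//B3LYP-D3(BJ)/def2-SVP in the gas phase. Written as a shift, going from electronic energy to electronic energy with zero-point energy at B3LYP-D3(BJ)/def2-SVP in the gas phase raises the barrier, counted from the separated molecules, by 1.6 kcal/mol.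

Enthalpy is the next stop. The enthalpy of activation is the enthalpy of the saddle point minus that of the separated molecules: electronic energy with the zero-point and thermal energies and the pressure-volume term. For this step you find a barrier of 6.6 kcal/mol above the separated molecules, in enthalpy at ωB97M-V/def2-TZVP//B3LYP-D3(BJ)/def2-SVP in the gas phase. Going from electronic energy to enthalpy at B3LYP-D3(BJ)/def2-SVP in the gas phase moves the barrier, counted from the separated molecules, by 1.0 kcal/mol: the two values count as about the same.

Now pass to free energy and keep the vibrations harmonic. What do you meet there? The answer is a barrier of 20.7 kcal/mol above the separated molecules, in free energy (harmonic, 1 atm) at ωB97M-V/def2-TZVP//B3LYP-D3(BJ)/def2-SVP in the gas phase. Seen as a shift, going from electronic energy to free energy (harmonic, 1 atm) at B3LYP-D3(BJ)/def2-SVP in the gas phase raises the barrier, counted from the separated molecules, by 15.1 kcal/mol.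

Does the treatment of the low modes matter? Handle them after Grimme and you arrive at a barrier of 21.2 kcal/mol above the separated molecules, in free energy (low modes after Grimme, 1 atm) at ωB97M-V/def2-TZVP//B3LYP-D3(BJ)/def2-SVP in the gas phase.

One choice remains, the standard state. With harmonic vibrations, the molar standard state gives a barrier of 18.8 kcal/mol above the separated molecules, in free energy (harmonic, 1 M) at ωB97M-V/def2-TZVP//B3LYP-D3(BJ)/def2-SVP in the gas phase. With the low modes after Grimme, it gives a barrier of 19.3 kcal/mol above the separated molecules, in free energy (low modes after Grimme, 1 M) at ωB97M-V/def2-TZVP//B3LYP-D3(BJ)/def2-SVP in the gas phase.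

And where does the step lead? The path ends with a -41.8 kcal/mol reaction energy between the minima at the two ends of the path, in electronic energy at ωB97M-V/def2-TZVP//B3LYP-D3(BJ)/def2-SVP in the gas phase. The same path shows a -38.1 kcal/mol reaction energy between the minima at the two ends of the path, in electronic energy at B3LYP-D3(BJ)/def2-SVP in the gas phase.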